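In `CCC(=O)[C:9]1=[C:6](Cl)[CH2:8][S:2](=O)(=O)[CH2:4]1>>CCC(=O)[C:9]([C:6](Cl)=[CH2:8])=[CH2:4].O=[S:2]=O` a propanoyl group sits on C9 and a chlorine atom on C6, and these two carbons share the double bond of the reactant's ring. Next to them stand C4 and C8, two methylene carbons: C4 is bonded to C9, C8 to C6. Both methylene carbons are bonded to S2, which bears two doubly bonded oxygen atoms. The reactant is a cyclic sulfone with five ring atoms, four of them carbon and one sulfur. In the reaction C8-S2 and C4-S2 break, and S2 departs with its two oxygen atoms as a separate molecule of sulfur dioxide. In the carbon framework, C8-C6 rises to a double bond and C9-C4 rises to a double bond, while C6-C9 drops to a single bond. The carbon product is an open chain, its ring gone, with C8 and C4 now terminal methylene carbons, each the outer end of a new double bond and each free of sulfur. For this reaction's class there is a card (a summary in numbers, counted over reactions of one class), made from 34 reactions that we computed ourselves; as drawn, each is a cheletropic loss of sulfur dioxide from a 3-sulfolene to a diene; all of them start from a 3,4-disubstituted 3-sulfolene with a chloro, methoxy, methoxycarbonyl or trifluoromethyl group on a double-bond carbon of the ring; their size: 9 to 13 non-hydrogen atoms in all. Among the card's reactions the group on the other double-bond carbon changes. The setting: electronic energy, ωB97M-V/def2-TZVP//B3LYP-D3(BJ)/def2-SVP, the gas phase; a barrier is measured from the minimum at the reactant end of the path. From 30.8 kcal/mol to 35.3 kcal/mol run the middle eight tenths of the card's barriers; the median of all is 33.9 kcal/mol. With each member left out in turn, the median of the others misses its barrier by 1.7 kcal/mol on the mean and comes within two kcal/mol for 68% of them. The estimate for this reaction is 34.0 kcal/mol: the median of the members beside it. This reaction's barrier from the calculation itself is 33.7 kcal/mol. Against the card's middle eight tenths this barrier lies inside the span. The estimate is 0.3 kcal/mol too high; this miss is smaller than the card's mean error, 1.7 kcal/mol. The two breaking bonds go by length on the card: the shorter of each reaction with the shorter ones, the longer with the longer; at the saddle point, for the shorter breaking bond (C8-S2 here) eight of ten of the card's reactions have 2.07 Å to 2.23 Å, the card estimates 2.19 Å, and the calculation gives 2.22 Å; for the longer breaking bond (C4-S2 here) eight of ten of the card's reactions have 2.36 Å to 2.42 Å, the card estimates 2.40 Å, and the calculation gives 2.40 Å.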